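The question is which bonds change in the step `CO[C:4]1=[CH:9][CH:1]=[CH:2][S:5][C:8]1(C)C>>CO[C:4](/[CH:9]=[CH:1]\[CH:2]=[S:5])=[C:8](C)C`, and where this step stands in its class. As drawn, from left to right, this step is a six-electron ring opening of a 2H-thiopyran, in which the bond from sulfur to the saturated ring carbon breaks, to an open-chain thiocarbonyl compound with a cis middle double bond. S5-C8 is the one bond that has to break. No bond has to be made between atoms that stand apart in the reactant: the new double bonds all lie between atoms already joined. The reactant is a six-membered ring of one sulfur and five carbons. In this ring C4-C9 and C1-C2 are the two double bonds, while C8-C4 and S5-C2 are single bonds. C8 bears two methyl groups, C4 bears a methoxy group, and C9, C1 and C2 each bear one hydrogen. The product is an open chain with three double bonds, with the sulfur at one end and C8 at the other. S5-C2 rises to a double bond, and this is the thiocarbonyl group of the product. C8-C4 rises to a double bond, and C9-C1 rises to a double bond. C4-C9 drops to a single bond, and C1-C2 drops to a single bond. In the product S5 has C2 as its one partner, and C8 is bonded to C4 and the two methyl carbons. By reaction energy is meant the difference between the reactant and the product, each at its lowest located minimum; all energies are electronic energies in the gas phase; one set of geometries, optimised at B3LYP-D3(BJ)/def2-SVP, serves both levels. The reaction energy of this step is 14.3 kcal/mol at B3LYP/def2-SVP, 17.6 kcal/mol at B3LYP-D3(BJ)/def2-SVP: the reaction energy shifts by +3.3 kcal/mol. Within the class, over 290 counted steps, the same change of level shifts the reaction energy by +2.7 kcal/mol in the median, by +1.4 kcal/mol to +4.0 kcal/mol in eight of ten; among those counted, this step lies inside that span. For a further step in this class, the reaction energy at B3LYP-D3(BJ)/def2-SVP is estimated as the one at B3LYP/def2-SVP plus 2.7 kcal/mol, usually to within 1.3 kcal/mol, as far as that span reaches from the median; the margin is on the shift between the two levels alone, not on how accurate either level is. Applied to this step, the rule turns 14.3 kcal/mol into 17.0 kcal/mol (plus 2.7 kcal/mol), against 17.6 kcal/mol at B3LYP-D3(BJ)/def2-SVP; 0.6 kcal/mol apart, inside the margin.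

How often such an estimate holds was counted on some computed cases of the class; for further cases it may hold less often.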